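`[H]/N=[C:3](/[N:4]=[CH:8]/N)[C:1](C)=N`

I start with the ring. At the saddle point the reacting atoms close a ring of five atoms: C1, C3, N4, C8 and H8. I trace it on the labelled reactant, `[H]/N=[C:3](/[N:4]=[CH:8]/N)[C:1](C)=N`. C1 is bonded to C3. C3 is bonded to N4. N4 is bonded to C8. C8 carries H8. The gap that closes the ring lies between H8 and C1.

Now the bookkeeping. C1-H8 forms. C3-C1 breaks. C8-H8 breaks. That is three bonds made or lost in the same step. One molecule goes in, two come out. I check the fragments. C1 leaves with its methyl group, its imine nitrogen and the hydrogen H8, and I get `[H]/N=C/C`. What remains keeps C3, N4 and C8 in a chain, and I get `[H]/N=[C-:3]/[N:4]=[C:8]=[NH2+]`. As drawn, this fragment has a negative formal charge on C3 and a positive one on the amino nitrogen attached to C8. Good, the atoms balance.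

Next I need an energy scale, and I fix the convention: unless something else is named, an energy here is an electronic energy at B3LYP-D3(BJ)/def2-SVP in the gas phase, and a barrier is counted from the minimum at the reactant end of the path. The saddle point and the minima on both sides were optimised at B3LYP-D3(BJ)/def2-SVP. The other levels are single points on those geometries.

What is open? How does the barrier move when I change the level? Which way does each shift go, and by how much?

I take the shifts in turn. I begin with the level closest in name. The calculation gives this: going from B3LYP-D3(BJ)/def2-SVP to B3LYP/def2-SVP//B3LYP-D3(BJ)/def2-SVP, in electronic energy in the gas phase, moves the barrier, counted from the minimum at the reactant end of the path, by 0.2 kcal/mol, which counts as about the same. I commit to that and move on. Next level: going from B3LYP-D3(BJ)/def2-SVP to M06-2X/def2-TZVP//B3LYP-D3(BJ)/def2-SVP, in electronic energy in the gas phase, raises the barrier, counted from the minimum at the reactant end of the path, by 7.2 kcal/mol. One level remains, and here going from B3LYP-D3(BJ)/def2-SVP to ωB97M-V/def2-TZVP//B3LYP-D3(BJ)/def2-SVP, in electronic energy in the gas phase, raises the barrier, counted from the minimum at the reactant end of the path, by 7.9 kcal/mol.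

Now the barriers themselves, in the same order of levels. According to the calculation, the barrier in electronic energy above the minimum at the reactant end of the path in the gas phase, always with the saddle point and the minima on both sides as optimised at B3LYP-D3(BJ)/def2-SVP, comes to 65.1 kcal/mol at B3LYP-D3(BJ)/def2-SVP, 64.9 kcal/mol at B3LYP/def2-SVP, 72.3 kcal/mol at M06-2X/def2-TZVP and 72.9 kcal/mol at ωB97M-V/def2-TZVP.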